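Start with the bonds, and read them off the drawing: `COC[N:3]=[N+:7]=[N-:9].COB(OC)/[CH:8]=[CH:1]/C>>COC[N:3]1[N:7]=[N:9][C@H:1](C)[C@H:8]1B(OC)OC`. Two bonds have to be made, N3-C8 and N9-C1. Look at the atoms they join. N3 is the nitrogen that carries the methoxymethyl group, and N9 is the terminal nitrogen of the azide. C8 carries the boron with its two methoxy groups, and C1 carries the methyl group. Does anything have to break? Nothing comes apart as drawn, yet C8-C1 drops to a single bond, and N3-N7 drops to a single bond. N3, N7, N9, C1 and C8 end up in one five-membered ring. The step drawn here, read from left to right, is a 1,3-dipolar cycloaddition of an azide to an alkene.

Now the question for today: what do you mean when you say "the barrier" of this step? How high is it? Does that number stay put when you change the method? And what happens to it when a continuum medium enters? One saddle point can carry several correct numbers, so you have to say which one you are quoting.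

Unless the sentence names something else, read every energy as electronic energy at ωB97M-V/def2-TZVP on geometries from B3LYP-D3(BJ)/def2-SVP in the gas phase and every barrier as measured from the separated molecules. For this step, you then quote a 19.0 kcal/mol barrier above the separated molecules, in electronic energy at ωB97M-V/def2-TZVP//B3LYP-D3(BJ)/def2-SVP in the gas phase.

Keep those geometries fixed and change only the method used for the energy. What does each method give? In the calculation, the barrier in electronic energy above the separated molecules in the gas phase, always with the saddle point and the minima on both sides as optimised at B3LYP-D3(BJ)/def2-SVP, comes to 11.6 kcal/mol at B3LYP-D3(BJ)/def2-SVP, 21.2 kcal/mol at B3LYP/6-31G(d), 10.8 kcal/mol at B3LYP-D3(BJ)/6-31G(d), 16.1 kcal/mol at M06-2X/6-31G(d) and 19.0 kcal/mol at ωB97M-V/def2-TZVP.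

How large is each shift against the level that produced the geometries? Take them one at a time. From B3LYP-D3(BJ)/def2-SVP to B3LYP/6-31G(d)//B3LYP-D3(BJ)/def2-SVP the barrier, counted from the separated molecules, rises by 9.6 kcal/mol; both barriers are in electronic energy in the gas phase. Next, from B3LYP-D3(BJ)/def2-SVP to B3LYP-D3(BJ)/6-31G(d)//B3LYP-D3(BJ)/def2-SVP the barrier, counted from the separated molecules, moves by 0.8 kcal/mol: the two values count as about the same; both barriers are in electronic energy in the gas phase. Then, from B3LYP-D3(BJ)/def2-SVP to M06-2X/6-31G(d)//B3LYP-D3(BJ)/def2-SVP the barrier, counted from the separated molecules, rises by 4.5 kcal/mol; both barriers are in electronic energy in the gas phase.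

What about the medium? You have four continuum calculations to look at. At B3LYP-D3(BJ)/def2-SVP, in electronic energy, a conductor-like polarizable continuum model of acetonitrile in place of the gas phase raises the barrier, counted from the separated molecules, by 1.6 kcal/mol. Next, at B3LYP-D3(BJ)/def2-SVP, in electronic energy, the SMD (solvation model based on density) continuum model of acetonitrile in place of the gas phase moves the barrier, counted from the separated molecules, by 0.0 kcal/mol: the two values count as about the same. Then, at B3LYP-D3(BJ)/def2-SVP, in electronic energy, a conductor-like polarizable continuum model of toluene in place of the gas phase moves the barrier, counted from the separated molecules, by 0.9 kcal/mol: the two values count as about the same. And the last of the four: at B3LYP-D3(BJ)/def2-SVP, in electronic energy, the SMD (solvation model based on density) continuum model of toluene in place of the gas phase moves the barrier, counted from the separated molecules, by 0.7 kcal/mol: the two values count as about the same.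

Where does the step lead? The calculation gives a reaction energy that comes to -24.6 kcal/mol between the minima at the two ends of the path, in electronic energy at ωB97M-V/def2-TZVP//B3LYP-D3(BJ)/def2-SVP in the gas phase. It also gives a reaction energy that comes to -20.7 kcal/mol between the minima at the two ends of the path, in electronic energy at B3LYP-D3(BJ)/def2-SVP in the gas phase.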